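`CC(=O)O/[CH:9]=[CH:5]/[CH:2]=[CH:7]/C.N#C[C:8]#[CH:1]`

An acetoxy group sits on C9 and a methyl group on C7, at the two ends of the four-carbon chain C9, C5, C2, C7 of `C/C=C/C=C/OC(C)=O`, and a cyano group sits on C8 of `[CH:1]#[C:8]C#N`, whose other alkyne carbon, C1, bears a hydrogen. The step as drawn is `CC(=O)O/[CH:9]=[CH:5]/[CH:2]=[CH:7]/C.N#C[C:8]#[CH:1]>>CC(=O)O[C@H:9]1[CH:5]=[CH:2][C@@H:7](C)[C:8](C#N)=[CH:1]1`. As drawn, from left to right, this step is a Diels-Alder reaction with an alkyne as the dienophile.

Two molecules stand on the reactant side. In the diene, C5-C9 and C7-C2 are double bonds, joined by the single bond C2-C5. In the dienophile, C8-C1 is a triple bond. One molecule stands on the product side, `CC(=O)O[C@H:9]1[CH:5]=[CH:2][C@@H:7](C)[C:8](C#N)=[CH:1]1`, a six-membered ring of C9, C5, C2, C7, C8 and C1 with two double bonds in it. Two bonds are new there: C7-C8 forms between the methyl-bearing end of the diene and the cyano-bearing alkyne carbon, and C9-C1 forms between the acetoxy-bearing end and the alkyne carbon with the hydrogen. C5-C9 drops to a single bond, C7-C2 drops to a single bond, and C2-C5 rises to a double bond. C8-C1, triple in the dienophile, is a double bond in the ring. C9 and C7 are stereocentres of the product as drawn, each with one hydrogen.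

All energies are electronic energies in the gas phase; by reaction energy is meant the difference between the separate, relaxed molecules of the two sides; one set of geometries, optimised at B3LYP-D3(BJ)/def2-SVP, serves both levels. The reaction energy of this step is -62.7 kcal/mol at B3LYP-D3(BJ)/def2-SVP, -57.3 kcal/mol at B3LYP-D3(BJ)/def2-TZVP: a shift of +5.4 kcal/mol. In this class, with 121 steps counted, the median shift is +5.7 kcal/mol and eight of ten fall between +4.9 kcal/mol and +8.3 kcal/mol; this step is among those counted and lies inside that span. On a further step of the class, add 5.7 kcal/mol to the value at B3LYP-D3(BJ)/def2-SVP, and the result estimates its reaction energy at B3LYP-D3(BJ)/def2-TZVP, give or take 2.6 kcal/mol, as far as that span reaches from the median; such a margin covers the move from one level to the other and says nothing of the error left at the second. This step by the rule: -62.7 kcal/mol plus 5.7 kcal/mol comes to -57.0 kcal/mol, against -57.3 kcal/mol at B3LYP-D3(BJ)/def2-TZVP, 0.3 kcal/mol away, inside the margin.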